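How do I read what happens in this tert-butyl diene, and how high is the barrier for it?

Keep the drawing in front of you and take the groups one at a time: `CC(C)(C)[C:4](=[CH2:1])/[CH:9]=[CH:6]\[CH3:7]>>CC(C)(C)/[C:4]([CH3:1])=[CH:9]/[CH:6]=[CH2:7]`. On the left you have a chain of five carbons. C4 carries the tert-butyl group and is joined by a double bond to the methylene end, C1. Next to C4 sits C9, which is joined by a double bond to C6, and C6 carries the methyl carbon C7. H7 is one of the three hydrogens on C7. The double bond between C6 and C9 is drawn cis, with C4 and C7 on the same side of it. This makes the left-hand side a conjugated diene with a methyl group at one end of the chain.

Now go to the right-hand side and count hydrogens. C1 has become a methyl carbon, C7 has become a methylene end, and the former H7 stands on C1. One hydrogen has passed from one end of the chain to the other, and the carbon skeleton is the one you started with. One bond to hydrogen forms and one breaks: H7-C1 forms, H7-C7 breaks. The double bonds answer to this along the chain: C4-C1 drops to a single bond, C9-C4 rises to a double bond, C6-C9 drops to a single bond and C7-C6 rises to a double bond. Check C7: it gives up H7 and gains a double bond to C6, and C1 does the reverse. The product is again a conjugated diene, and the tert-butyl group stays on C4, drawn trans to C6. Both drawings are neutral.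

That is what the drawing gives you; the height of the saddle point between the two structures takes a calculation.

Energies are electronic, at B3LYP-D3(BJ)/def2-SVP; the barrier is counted from the minimum at the reactant end of the path; each number in a solvent rests on single points at the gas-phase geometries and is set against the gas phase; 0.5 kcal/mol or less counts as about the same. For this hydrogen shift the calculation finds a barrier of 33.9 kcal/mol in the gas phase. In the conductor-like model acetonitrile lowers the barrier by 0.2 kcal/mol and toluene lowers it by 0.1 kcal/mol: both count as about the same as in the gas phase. In SMD acetonitrile lowers the barrier by 0.3 kcal/mol and toluene lowers it by 0.2 kcal/mol: both count as about the same as in the gas phase. Which of the two continuum models is used, the conductor-like one or SMD, moves the barrier by no more than 0.5 kcal/mol for either solvent. Charges are IAO charges. The named atoms are the methylene carbon C1, the tert-butyl-bearing carbon C4, the two inner alkene carbons C9 and C6, the methyl carbon C7 and its hydrogen H7; at them H7-C1 forms, H7-C7 breaks, C7-C6 and C9-C4 rise to double bonds, and C6-C9 and C4-C1 drop to single bonds. Signs aside, the named atoms bear about as much charge at the transition state as at the reactant end of the path. In every 100 steps computed alike whose named atoms bear about as much charge, signs aside, at the transition state, acetonitrile in the conductor-like model lowers the barrier in 54, raises it in 13 and leaves it about the same in 33: this step belongs to the 33 with about the same barrier; in SMD acetonitrile leaves this step's barrier about the same.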